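`[CH2:4]=[N+:5]=[N-:8].Fc1c(F)c(F)c([C:7]#[CH:6])c(F)c1F>>Fc1c(F)c(F)c([C:7]2=[CH:6][N:8]=[N:5][CH2:4]2)c(F)c1F`

`[CH2:4]=[N+:5]=[N-:8].N#Cc1cccc([C:7]#[CH:6])c1>>N#Cc1cccc([C:7]2=[CH:6][N:8]=[N:5][CH2:4]2)c1`

One class holds both reactions shown: taken from left to right as drawn, either one is a 1,3-dipolar cycloaddition of a diazo compound to an alkyne.

The pentafluorophenyl member and the 3-cyanophenyl member have one molecule in common on the left-hand side: a diazo compound whose methylene carbon C4 is doubly bonded to the central N5, which carries a formal positive charge and is doubly bonded to the terminal N8, which carries a formal negative charge. The other molecule on the left-hand side of each is a terminal alkyne with the triple bond C7-C6; C6 carries a hydrogen and C7 carries an aryl group. The right-hand side of each is one neutral molecule with a ring of five atoms, in the order C4, N5, N8, C6, C7. Two bonds form in both reactions, C4-C7 and N8-C6, and these close the ring. No pair of atoms bonded on the left-hand side is parted on the right-hand side. C4-N5 is a single bond as drawn on the right-hand side, C7-C6 is a double bond, and the formal charges on N5 and N8 are gone.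

The one group that is changed stands on C7, an atom whose bonds change, on both sides of each reaction. In the pentafluorophenyl member it is a ring of six carbons bearing five fluorine atoms, two of them on the ring positions next to the carbon joined to C7. In the 3-cyanophenyl member it is a ring of six carbons bearing one cyano group, which stands two ring positions away from the carbon joined to C7.

The reaction energies compared come from the single level B3LYP-D3(BJ)/def2-SVP, for the gas phase; reaction energies are ranked with their signs, the more negative being the lower, and not ranked at 1.0 kcal/mol or less apart; neither kind of energy has structures of its own: structures and harmonic frequencies are those of B3LYP-D3(BJ)/def2-SVP; both reaction energies are defined alike: the difference between the separate, relaxed molecules of the two sides, with the left-hand side subtracted; in the free energies the temperature is 298.15 K and each molecule is an ideal gas at 1 atm; a product that is one molecule has less free motion than the two reactants had, and only the free energy counts that loss of entropy.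

For the reaction energy in electronic energy the calculation returns -56.8 kcal/mol for the pentafluorophenyl member and -54.7 kcal/mol for the 3-cyanophenyl member; the pentafluorophenyl member's reaction energy is the lower of the two, by 2.1 kcal/mol.

Taken in free energy, the reaction energy is -39.4 kcal/mol in the pentafluorophenyl member's case and -37.4 kcal/mol in the 3-cyanophenyl member's: the pentafluorophenyl member is lower in reaction energy by 2.0 kcal/mol.

On paper, the 3-cyanophenyl member's reaction forwards and the pentafluorophenyl member's backwards add up to an exchange, whose energy is the 3-cyanophenyl member's reaction energy less the pentafluorophenyl member's.

The step from electronic energy to free energy changes the reaction energy of the pentafluorophenyl member by +17.4 kcal/mol and that of the 3-cyanophenyl member by +17.3 kcal/mol; the difference reads +2.1 kcal/mol in electronic energy and +2.0 kcal/mol in free energy and so changes by 0.1 kcal/mol.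

In this class, where 329 pairs of 315 reactions are counted, 0.5 kcal/mol is the median size of a difference's change, 17.5 kcal/mol that of a reaction energy's shift; in eight pairs out of ten the change is 1.3 kcal/mol or less; a lower member is named in electronic energy in 261 pairs; in free energy that member stays lower in 231, gives way in none, and the call is too close in 30; that count includes this pair.

For one more pair from the class, take the difference as it stands in electronic energy and use that value in free energy: eight pairs out of ten stay within 1.3 kcal/mol; of the 261 ranked pairs the ranking survives in 231; one reaction energy alone shifts by 17.5 kcal/mol in the median, at least double the 0.5 kcal/mol of a difference; agreement between the two settings is counted; the accuracy of the harmonic treatment is a separate matter.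

This pair: a change of 0.1 kcal/mol in the difference, within the 1.3 kcal/mol that covers eight pairs in ten; the ranking is the same both times: the pentafluorophenyl member lies lower in electronic energy and in free energy.

How often such an estimate holds was counted on some computed cases of the class; for further cases it may hold less often.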